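In `COC(=O)[C:9]1=[CH:2][C@@H:3]2C[C@H](CC#N)[C@H:7]1[O:1][C:4]2=O>>COC(=O)[C:9]1=[CH:7][C@@H](CC#N)C[CH:3]=[CH:2]1.O=[C:4]=[O:1]`, a methyl ester group sits on the alkene carbon C9 and a cyanomethyl group sits on the ring carbon next to C7. As drawn, from left to right, this step is a retro-Diels-Alder loss of carbon dioxide from the bicyclic adduct of a 2-pyrone and an alkene. The reactant has two bridgeheads, C3 and C7, each bearing one hydrogen and joined by three bridges of two atoms each. One bridge is the alkene pair C2 and C9, with a hydrogen on C2. The second is the lactone pair C4 and O1, where the carbonyl carbon C4 is bonded to C3 and O1 is bonded to C7. The third is a methylene group on C3 linked to the carbon that bears the cyanomethyl group on C7. Any two of these bridges close a six-membered ring. Each bridgehead is also allylic: C3 carries the carbonyl carbon and C7 the lactone oxygen. Two bonds break, C3-C4 and C7-O1, and the lactone bridge departs as carbon dioxide, in which O1-C4 rises to a double bond. C3-C2 rises to a double bond, C9-C7 rises to a double bond, and C2-C9 drops to a single bond. The six-membered carbocycle now holds two conjugated double bonds, and C3 and C7 are alkene carbons bearing one hydrogen each. On geometries from B3LYP-D3(BJ)/def2-SVP throughout: electronic energies in the gas phase, with barriers from the reactant at its lowest located minimum. From B3LYP-D3(BJ)/def2-SVP to B3LYP-D3(BJ)/def2-TZVP this step's barrier goes from 34.1 kcal/mol to 30.4 kcal/mol: by -3.7 kcal/mol. In its class, 244 steps computed alike, the same change comes to -2.4 kcal/mol in the median and to between -3.0 kcal/mol and -1.9 kcal/mol in eight of ten: this step lies under the lower end of that span. The barrier at B3LYP-D3(BJ)/def2-SVP with the class's median added came within 0.6 kcal/mol of the barrier at B3LYP-D3(BJ)/def2-TZVP in eight of ten or more of these steps: allow for as much on a next step of the class. If nothing is added, this step's barrier at B3LYP-D3(BJ)/def2-SVP is 3.7 kcal/mol off the one at B3LYP-D3(BJ)/def2-TZVP; with the median added the sum reads 31.7 kcal/mol and misses by 1.3 kcal/mol: outside the allowance. The 244 steps counted include this step. With the geometries unchanged, a better level, ωB97M-V/def2-TZVP, gives this step a barrier of 39.8 kcal/mol.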